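`CC(C)C[C:3](/[CH:6]=[CH:8]\[CH:1]=[CH:2]\C)=[C:7]=O`

At the reactant end of the path the chain is open. C7 is a ketene carbon, joined by double bonds to oxygen and to C3. C3 carries the isobutyl group and, through C3-C6, the dienyl chain. In that chain C6-C8 and C1-C2 are the two double bonds, and C8-C1 is the single bond between them; C2 bears the methyl group. The reaction as drawn is `CC(C)C[C:3](/[CH:6]=[CH:8]\[CH:1]=[CH:2]\C)=[C:7]=O>>CC(C)C[C:3]1=[CH:6][CH:8]=[CH:1][C@@H:2](C)[C:7]1=O`.

The step drawn here, read from left to right, is a six-electron ring closure of a dienylketene to a cyclohexa-2,4-dienone.

C7-C2 is the one new bond, and it joins the ketene carbon to the carbon that bears the methyl group. The drawn product holds a six-membered ring. Its atoms, in drawn sequence, are C3, C6, C8, C1, C2 and C7. C3-C6 and C8-C1 rise to double bonds. C7-C3, C6-C8 and C1-C2 drop to single bonds. In the product C7 is a ketone carbon, with its double bond to oxygen and single bonds to C3 and C2, and C2 is a stereocentre that carries a hydrogen and the methyl group. C3 keeps the isobutyl group.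

The drawing fixes where the path starts and where it arrives; heights and positions along the way are left to the calculation. For the bonds along the path, the bond orders are of Wiberg's kind, in the IAO basis. Throughout, energies are given in electronic energy at B3LYP-D3(BJ)/def2-SVP in the gas phase, unless something else is named, and a barrier is counted from the minimum at the reactant end of the path.

The atoms to look at are C7 and C2: at 24% of the stretch of the path in which the bonds change the electronic energy at B3LYP-D3(BJ)/def2-SVP in the gas phase is 4.2 kcal/mol above the minimum at the reactant end of the path, with C7-C2 at 2.37 Å (bond order 0.15).

How high is the barrier? The calculation finds a 4.9 kcal/mol barrier in electronic energy above the minimum at the reactant end of the path at B3LYP-D3(BJ)/def2-SVP in the gas phase, beside an 8.5 kcal/mol barrier in electronic energy above the minimum at the reactant end of the path at ωB97M-V/def2-TZVP//B3LYP-D3(BJ)/def2-SVP in the gas phase.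

Where does the transition state lie? The transition state comes at 38% of the stretch of the path in which the bonds change.

How far has the bond change come at that point? Judged by how far the bond change has come at the transition state, 25% (under 40% early, over 60% late), the transition state is early; the per cent of the stretch says where it lies on the way, which is another measure. The path has a single stage.

Where does C7-C2 reach the middle of its change? C7-C2 reaches half of its change at 55% of the stretch of the path in which the bonds change.

Toward the close of the stretch, how far has C7-C2 come? At 95% of the stretch of the path in which the bonds change the electronic energy at B3LYP-D3(BJ)/def2-SVP in the gas phase is 18.6 kcal/mol below the minimum at the reactant end of the path, with C7-C2 at 1.65 Å (bond order 0.89).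

The point at 95% of that stretch is not the path's end: its energy stands 11.9 kcal/mol above the minimum at the product end of the path. The step carries a reaction energy of -30.5 kcal/mol in electronic energy between the minima at the two ends of the path at B3LYP-D3(BJ)/def2-SVP in the gas phase.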